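`C/[C:1](C1OCCO1)=[S+:6]\[O-:3].C[CH:8]=[CH2:5]>>C[C@:1]1(C2OCCO2)[S:6][O:3][CH2:5][C@H:8]1C`

`C/[C:1](C1OCCO1)=[S+:6]\[O-:3].FC(F)(F)[CH:8]=[CH2:5]>>C[C@@:1]1(C2OCCO2)[S:6][O:3][CH2:5][C@@H:8]1C(F)(F)F`

As drawn, from left to right, either reaction is a 1,3-dipolar cycloaddition of a sulfine (a thiocarbonyl oxide) to an alkene.

The methyl member and the trifluoromethyl member differ in one group: the substituent on C8 of the alkene, a methyl group in the methyl member and a trifluoromethyl group in the trifluoromethyl member. That group sits directly on a reacting atom: C8 is one end of the new bond C1-C8. The alkene of the methyl member is propene, and that of the trifluoromethyl member is trifluoropropene, with all three fluorines on the carbon attached to C8. In both alkenes, C5 is a methylene end.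

The sulfine partner is identical in the two reactions. C1 is doubly bonded to S6, which carries a formal positive charge, and O3 on S6 carries a formal negative charge. C1 also bears a methyl group and a dioxolane ring, attached through the ring carbon between its two oxygens.

Two bonds form in each reaction, C1-C8 and O3-C5, and no bond breaks as drawn. C1-S6 drops to a single bond, and so does C8-C5. Each product is an uncharged oxathiolane, a saturated ring of five atoms running C1, S6, O3, C5, C8. In it, C1 keeps its methyl group and dioxolane ring, C8 bears a hydrogen and the varied group, and both carbons are drawn as defined stereocentres.

The geometries come from the gas phase for both media; two barriers that lie 1.0 kcal/mol or less apart count as too close to call; a barrier means, for both members, the height above the separated molecules; every barrier below is an electronic energy at B3LYP-D3(BJ)/def2-SVP.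

For the methyl member the barrier in the gas phase is 13.4 kcal/mol, for the trifluoromethyl member it is 10.8 kcal/mol, a gap of 2.6 kcal/mol with the trifluoromethyl member as the lower.

The barriers in a conductor-like polarizable continuum model of toluene are 14.4 kcal/mol for the methyl member and 11.9 kcal/mol for the trifluoromethyl member, a gap of 2.5 kcal/mol with the trifluoromethyl member as the lower.

Going from the gas phase to the conductor-like model of toluene, the barrier of the methyl member moves by +1.0 kcal/mol, that of the trifluoromethyl member by +1.1 kcal/mol; with its sign, as the trifluoromethyl member's barrier less the methyl member's, the gap reads -2.6 kcal/mol and then -2.5 kcal/mol: a move of 0.1 kcal/mol.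

For the 436 pairs counted in this class, which 356 reactions make up, by size, the median move is 1.2 kcal/mol for a barrier and 0.3 kcal/mol for a gap, and eight gaps of ten move by 0.6 kcal/mol or less; among the 297 pairs with a called gap in the gas phase the order is the same in the conductor-like model of toluene for 272, the other way round for none and too close to call for 25; this pair is among those counted.

Turning to a further pair of the class, the gap in the conductor-like model of toluene is estimated as the gap in the gas phase, plus or minus 0.6 kcal/mol in eight cases of ten; against a gap's 0.3 kcal/mol, a barrier's own median move is 1.2 kcal/mol: twice as much or more; none of these numbers says how accurate the continuum model is.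

The gap of this pair moves by 0.1 kcal/mol, which lies within the 0.6 kcal/mol of eight in ten; and the order stands: the lower barrier is the trifluoromethyl member's in the gas phase and in the conductor-like model of toluene.

How often such an estimate holds was counted on some computed cases of the class; for further cases it may hold less often.

The def2-SVP basis is too small for the bonds of oxidised sulfur. Outside that comparison, on the same geometries, the more reliable ωB97M-V/def2-TZVP gives gas-phase barriers of 24.5 kcal/mol for the methyl member and 22.7 kcal/mol for the trifluoromethyl member.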